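Question: how high is the barrier of this step at each level of theory, and how far does each number lie from the one at the level where the structures were optimised?

In `CC(=O)/[CH:6]=[N+:7](/C)[O-:5].C/[CH:8]=[CH:2]\CC#N>>CC(=O)[C@H:6]1[N:7](C)[O:5][C@H:2](CC#N)[C@@H:8]1C`, C6 carries an acetyl group and a hydrogen and is doubly bonded to N7, which carries a methyl group and O5; the formal charges stand on N7, positive, and on O5, negative. In the second molecule, C8 carries a methyl group and C2 a cyanomethyl group, and the two are joined by a double bond. The step drawn here, read from left to right, is a 1,3-dipolar cycloaddition of a nitrone to an alkene. C6-C8 and O5-C2 are the two bonds that form. C6-N7 drops to a single bond, and C8-C2 drops to a single bond. In the product, C6, N7, O5, C2 and C8 stand in one ring, with the acetyl group on C6, the methyl group on C8 and the cyanomethyl group on C2.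

The saddle point and the minima on both sides were optimised at B3LYP-D3(BJ)/def2-SVP, and every other level is a single point on those geometries. At the saddle point the reacting atoms form a ring of five atoms, and its shape is endo, with the acetyl carbonyl group s-trans to the reacting C6-N7 double bond. How high does the barrier stand at the level of the geometries? What does each single point give for the same saddle point?

For all that comes next, unless something else is named, barriers are counted from the separated molecules and given in electronic energy, in the gas phase, at B3LYP-D3(BJ)/def2-SVP. The reference is a barrier that comes to 9.9 kcal/mol in electronic energy above the separated molecules at B3LYP-D3(BJ)/def2-SVP in the gas phase. The first single point gives a barrier that comes to 21.2 kcal/mol in electronic energy above the separated molecules at B3LYP/6-31G(d)//B3LYP-D3(BJ)/def2-SVP in the gas phase. Next in the row stands a barrier that comes to 15.5 kcal/mol in electronic energy above the separated molecules at B3LYP-D3(BJ)/def2-TZVP//B3LYP-D3(BJ)/def2-SVP in the gas phase. The following single point supplies a barrier that comes to 13.6 kcal/mol in electronic energy above the separated molecules at PBE0-D3(BJ)/def2-TZVP//B3LYP-D3(BJ)/def2-SVP in the gas phase. The calculation then arrives at a barrier that comes to 14.8 kcal/mol in electronic energy above the separated molecules at ωB97M-V/def2-TZVP//B3LYP-D3(BJ)/def2-SVP in the gas phase. Closing the row is a barrier that comes to 11.7 kcal/mol in electronic energy above the separated molecules at ωB97X-D/def2-SVP//B3LYP-D3(BJ)/def2-SVP in the gas phase.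

What separates the two sides of the arrow at the same levels? The row opens with a -28.1 kcal/mol reaction energy in electronic energy between the separate, relaxed molecules of the two sides at B3LYP-D3(BJ)/def2-SVP in the gas phase and a -19.8 kcal/mol reaction energy in electronic energy between the separate, relaxed molecules of the two sides at B3LYP/6-31G(d)//B3LYP-D3(BJ)/def2-SVP in the gas phase. It goes on with a -21.1 kcal/mol reaction energy in electronic energy between the separate, relaxed molecules of the two sides at B3LYP-D3(BJ)/def2-TZVP//B3LYP-D3(BJ)/def2-SVP in the gas phase and a -29.8 kcal/mol reaction energy in electronic energy between the separate, relaxed molecules of the two sides at PBE0-D3(BJ)/def2-TZVP//B3LYP-D3(BJ)/def2-SVP in the gas phase. It closes with a -33.5 kcal/mol reaction energy in electronic energy between the separate, relaxed molecules of the two sides at ωB97M-V/def2-TZVP//B3LYP-D3(BJ)/def2-SVP in the gas phase and a -35.9 kcal/mol reaction energy in electronic energy between the separate, relaxed molecules of the two sides at ωB97X-D/def2-SVP//B3LYP-D3(BJ)/def2-SVP in the gas phase.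

How large is the shift of each barrier from the level of the geometries? Taking the levels in the same order, going from B3LYP-D3(BJ)/def2-SVP to B3LYP/6-31G(d)//B3LYP-D3(BJ)/def2-SVP, in electronic energy in the gas phase, raises the barrier, counted from the separated molecules, by 11.3 kcal/mol. Next, going from B3LYP-D3(BJ)/def2-SVP to B3LYP-D3(BJ)/def2-TZVP//B3LYP-D3(BJ)/def2-SVP, in electronic energy in the gas phase, raises the barrier, counted from the separated molecules, by 5.6 kcal/mol. For the following level, going from B3LYP-D3(BJ)/def2-SVP to PBE0-D3(BJ)/def2-TZVP//B3LYP-D3(BJ)/def2-SVP, in electronic energy in the gas phase, raises the barrier, counted from the separated molecules, by 3.7 kcal/mol. Then, going from B3LYP-D3(BJ)/def2-SVP to ωB97M-V/def2-TZVP//B3LYP-D3(BJ)/def2-SVP, in electronic energy in the gas phase, raises the barrier, counted from the separated molecules, by 4.9 kcal/mol. Lastly, going from B3LYP-D3(BJ)/def2-SVP to ωB97X-D/def2-SVP//B3LYP-D3(BJ)/def2-SVP, in electronic energy in the gas phase, raises the barrier, counted from the separated molecules, by 1.8 kcal/mol.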